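The groups on the reacting atoms can be read straight off the drawing: `COC(OC)[C:1](=[O:6])[CH:10]=[C:8]=[O:3].FC(F)(F)[CH:9]=[O:2]>>COC(OC)[C:1]1=[CH:10][C:8](=[O:3])[O:2][C@H:9](C(F)(F)F)[O:6]1`.

The step drawn here, read from left to right, is a [4+2] cycloaddition of an alpha-oxoketene with a carbonyl compound to a 1,3-dioxin-4-one.

In the ketene on the left, `COC(OC)[C:1](=[O:6])[CH:10]=[C:8]=[O:3]`, C1 is a ketone carbon with O6 as its oxygen and a dimethoxymethyl group as its substituent. The other neighbour of C1 is C10, a carbon with one hydrogen, double-bonded to C8, and C8 is double-bonded to O3: this is the ketene end of the molecule. The other molecule on the left is trifluoroacetaldehyde, `[O:2]=[CH:9]C(F)(F)F`: C9 is the aldehyde carbon, with one hydrogen and a trifluoromethyl group on it and O2 as its oxygen.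

The right side holds a single molecule, `COC(OC)[C:1]1=[CH:10][C:8](=[O:3])[O:2][C@H:9](C(F)(F)F)[O:6]1`, with a six-membered ring that has two oxygens in it. Its ring atoms, in sequence, are C1, C10, C8, O2, C9 and O6. Two bonds form, O6-C9 and C8-O2. No link between two atoms is gone. O6-C1 drops to a single bond, C9-O2 drops to a single bond, and C10-C8 drops to a single bond. C1-C10 rises to a double bond.

C1 now stands at one end of the ring double bond, bonded to O6 and to the dimethoxymethyl group. C8, bonded to O2 and O3, is the carbonyl carbon of a cyclic ester, with O3 outside the ring. C9 carries four different neighbours, namely hydrogen, the trifluoromethyl group, O2 and O6, and the product is drawn with one configuration at that carbon.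

The geometries come from B3LYP-D3(BJ)/def2-SVP and stay the same at both levels; a reaction energy is the difference between the separate, relaxed molecules of the two sides; electronic energies in the gas phase are used throughout.

At M06-2X/def2-TZVP this step's reaction energy is -35.1 kcal/mol; at ωB97M-V/def2-TZVP it is -32.8 kcal/mol: a shift of +2.3 kcal/mol.

Within the class, over 473 counted steps, the same change of level shifts the reaction energy by +1.9 kcal/mol in the median, by +1.2 kcal/mol to +2.5 kcal/mol in eight of ten; among those counted, this step lies inside that span.

For a further step in this class, the estimate of the reaction energy at ωB97M-V/def2-TZVP is the value at M06-2X/def2-TZVP plus 1.9 kcal/mol, with a margin of 0.7 kcal/mol, that span's farthest reach from its median; it is the shift's spread that the margin measures: how near either level comes to the true value is another matter.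

This step by the rule: -35.1 kcal/mol plus 1.9 kcal/mol comes to -33.2 kcal/mol; the value computed at ωB97M-V/def2-TZVP is -32.8 kcal/mol; the two values lie 0.4 kcal/mol apart, inside the margin.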